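Let us start with the bonds to be made and broken, and write the step with its labels on the board: `Br[C:2]([CH:3]=[CH2:9])=[CH2:4].COC(=O)OC[CH:5]=[O:7]>>COC(=O)OC[C@H:5]1[CH2:9][CH:3]=[C:2](Br)[CH2:4][O:7]1`. Two bonds form. C9-C5 joins a methylene end of the diene to the aldehyde carbon, and C4-O7 joins the other methylene end to the aldehyde oxygen. Nothing comes apart entirely: C5-O7 drops to a single bond, C9-C3 and C2-C4 each drop to a single bond, and C3-C2 rises to a double bond. We read the new ring off the product: C5, C9, C3, C2, C4 and O7, six atoms, with the bromine still on C2 and the carbonate chain on C5.

The step drawn here, read from left to right, is a hetero-Diels-Alder reaction of a diene with a heterodienophile.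

We have the saddle point and the minima on both sides optimised at B3LYP-D3(BJ)/def2-SVP, in the gas phase. At that saddle point the reacting atoms form a ring of six atoms, and its shape is exo. The other two levels we have are single points on those geometries. So we put two questions on the board. How high is the barrier at each level? And what is the reaction energy at each?

For the energies, what follows is electronic energy at B3LYP-D3(BJ)/def2-SVP in the gas phase, with each barrier counted from the separated molecules, wherever nothing else is named. At the geometry's own level, the calculation has a 19.0 kcal/mol barrier above the separated molecules, in electronic energy at B3LYP-D3(BJ)/def2-SVP in the gas phase. Now the single points, one basis set after the other. The first brings a 26.0 kcal/mol barrier above the separated molecules, in electronic energy at B3LYP/6-31G(d)//B3LYP-D3(BJ)/def2-SVP in the gas phase. The second brings a 27.2 kcal/mol barrier above the separated molecules, in electronic energy at B3LYP/def2-SVP//B3LYP-D3(BJ)/def2-SVP in the gas phase.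

Now we turn to the two ends of the step. The geometry's own level gives a reaction energy of -30.3 kcal/mol between the separate, relaxed molecules of the two sides, in electronic energy at B3LYP-D3(BJ)/def2-SVP in the gas phase. Our first single point brings a reaction energy of -23.7 kcal/mol between the separate, relaxed molecules of the two sides, in electronic energy at B3LYP/6-31G(d)//B3LYP-D3(BJ)/def2-SVP in the gas phase. Our second brings a reaction energy of -23.5 kcal/mol between the separate, relaxed molecules of the two sides, in electronic energy at B3LYP/def2-SVP//B3LYP-D3(BJ)/def2-SVP in the gas phase.

That leaves one thing to write beside the barriers: how far does each single point stand from the geometry's own level? We take them in the same order. In electronic energy in the gas phase, the change from B3LYP-D3(BJ)/def2-SVP to B3LYP/6-31G(d)//B3LYP-D3(BJ)/def2-SVP raises the barrier, counted from the separated molecules, by 7.0 kcal/mol. In electronic energy in the gas phase, the change from B3LYP-D3(BJ)/def2-SVP to B3LYP/def2-SVP//B3LYP-D3(BJ)/def2-SVP raises the barrier, counted from the separated molecules, by 8.2 kcal/mol.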